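Start with the drawing, and with what sits on and next to the reacting atoms: `C[C:9]1=[CH:6][CH2:7][CH2:10][CH:4]=[C:13]1c1cccnc1.Cl[C:12]#[CH:8]>>C[c:9]1[cH:6][cH:7][cH:10][cH:4][c:13]1-c1cccnc1.Cl[CH:12]=[CH2:8]`. As drawn, from left to right, this step is a transfer of two hydrogens from a cyclohexadiene to an alkyne, drawn as one step. Going round the six-membered carbon ring of `C[C:9]1=[CH:6][CH2:7][CH2:10][CH:4]=[C:13]1c1cccnc1`: C9 carries a methyl group and is double-bonded to C6, C6 is joined to C7, C7 to C10, C10 to C4, C4 is double-bonded to C13, and C13 carries a pyridyl group and closes the ring back to C9. C7 and C10 are neighbouring methylene carbons with no substituent; H7 is the reacting hydrogen on C7 and H10 the reacting hydrogen on C10. Their ring neighbours, C6 and C4, each carry one hydrogen and no group. The other molecule, `[CH:8]#[C:12]Cl`, is chloroethyne: C12 bears the chlorine, C8 bears a hydrogen, and C8-C12 is the triple bond. Two bonds form, H7-C8 and H10-C12, and two break, H7-C7 and C10-H10. C8-C12 drops to a double bond. C7-C10 gains double-bond character, as do C7-C6, C10-C4 and C13-C9. On the right of the arrow the ring is a benzene ring, with C9-C6 and C4-C13 among its bonds and one hydrogen each on C7 and C10: `C[c:9]1[cH:6][cH:7][cH:10][cH:4][c:13]1-c1cccnc1`. The second product, `[CH2:8]=[CH:12]Cl`, is chloroethene, with the chlorine and the former H10 on C12, and H7 beside the hydrogen that C8 already had.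

Measured from the separated molecules, the two barriers share one level, B3LYP-D3(BJ)/def2-SVP, which also gave geometries and harmonic frequencies; each gas counts as ideal, 1 atm, 298.15 K; in this class two molecules meet at the saddle point. From electronic to Gibbs free energy a barrier adds three changes: zero-point energy, thermal enthalpy, and entropy times minus the temperature. The electronic barrier of this step, 22.5 kcal/mol, becomes 30.1 kcal/mol in free energy: the correction amounts to +7.6 kcal/mol. At the saddle point the two partners travel and tumble as one body; the free motion that is lost shows in the entropy term, +11.0 kcal/mol by itself. 46 steps counted for the class: a median correction of +7.6 kcal/mol, four in five between +7.1 kcal/mol and +9.1 kcal/mol; this step's correction lies inside that range. For a further step of the class: its electronic barrier plus 7.6 kcal/mol, margin 1.5 kcal/mol: enough in at least four of five counted steps. Applied here the rule yields 30.1 kcal/mol, the calculation 30.1 kcal/mol; that leaves 0.0 kcal/mol, which is inside the margin. On the same geometries the more reliable ωB97M-V/def2-TZVP gives this step an electronic barrier of 33.3 kcal/mol.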